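The forecaster thought of a sigmatropic shift on seeing the structures: an allylic imidate on its way to an amide. Let us put it on the board. We write the reactant `[CH2:1]=[CH:7][C@H:3]([O:6][C:4](=[NH:2])C(Cl)(Cl)Cl)c1ccccc1` and the product `[O:6]=[C:4]([NH:2][CH2:1]/[CH:7]=[CH:3]\c1ccccc1)C(Cl)(Cl)Cl`. C4 carries the trichloromethyl group, a double bond to N2 and a single bond to O6. O6 is joined to C3, and C3 carries the phenyl group and a hydrogen. C3 is also joined to C7, the inner carbon of the vinyl group that ends in C1.

Now we trace the arrows. N2-C1 forms and O6-C3 breaks. C4-O6 rises to a double bond and N2-C4 drops to a single bond. C3-C7 rises to a double bond and C7-C1 drops to a single bond.

What would a chemist with only this drawing make of it? The forecaster reasoned that the benzylic position on C3 would stabilise positive charge. It reasoned that the trichloromethyl group would make the imidate oxygen an excellent leaving fragment. The forecaster pictured an ion-pair-like transition state, with the carbon-oxygen bond well stretched and the forming nitrogen-carbon bond still long. The forecaster expected a strong pull towards the product from the new amide carbonyl and from an alkene conjugated with the phenyl ring. It judged that the product would lie much lower than the reactant and that the C7-C1 alkene would stay largely intact at the transition state. The forecaster concluded that the transition state would be early. It expected the barrier of this neutral, uncatalysed shift to be moderated by the benzylic position and by the trichloromethyl group.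

That leaves four questions on the board: the two lengths, the look of the transition state and the barrier.

We begin with geometry. The optimised transition state is a chair, with the reacting atoms in a ring of six atoms. Take the bond that breaks. The path begins with an O6-C3 distance of 1.45 Å at the reactant end of the path, and the transition state has an O6-C3 distance of 2.03 Å at the transition state. The forecast of 2.25 Å for O6-C3 was 0.22 Å too long. Now the bond that forms. The path ends with an N2-C1 distance of 1.45 Å at the product end of the path, and at the transition state we find an N2-C1 distance of 2.34 Å at the transition state. The forecast of 2.50 Å for N2-C1 was 0.16 Å too long.

How does the motion across the saddle point look? The calculation assigns it a single imaginary frequency of 314i cm-1. O6-C3 makes up 49% of the stretching of the two forming and breaking bonds in the imaginary mode, and N2-C1 makes up 51% of the stretching of the two forming and breaking bonds in the imaginary mode. Along the path the bonds change in one stage.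

Next we add a second column to the board, for the bonds themselves. The bond orders are of Wiberg's kind, in the IAO basis and the charges are IAO charges, at B3LYP-D3(BJ)/def2-SVP. The two bonds that form and break come out as N2-C1 with a bond order of 0.22 at the transition state and O6-C3 with a bond order of 0.33. Around C4 we read C4-O6 with a bond order of 1.38 and N2-C4 with a bond order of 1.60. Along the allyl chain the transition state has C3-C7 with a bond order of 1.32 and C7-C1 with a bond order of 1.61.

How far along the way are the two bonds that form and break? N2-C1 has covered 22% of the way to its product bond order, and O6-C3 has covered 62% of the way to its product bond order. The two forming and breaking bonds have made 42% of their change in bond order on average, with a synchronicity of 0.53 at the transition state. The blind forecast that the transition state would be early does not hold: this is a central transition state.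

That leaves the energy. Energies are given in electronic energy at ωB97M-V/def2-TZVP//B3LYP-D3(BJ)/def2-SVP in the gas phase, unless something else is named, and a barrier is counted from the reactant at its lowest located minimum. Over the whole step the calculation gives a reaction energy of -18.6 kcal/mol in electronic energy between the separate, relaxed molecules of the two sides at ωB97M-V/def2-TZVP//B3LYP-D3(BJ)/def2-SVP in the gas phase. The climb comes out as a 35.8 kcal/mol barrier in electronic energy above the reactant at its lowest located minimum at ωB97M-V/def2-TZVP//B3LYP-D3(BJ)/def2-SVP in the gas phase. The blind forecast of 26.0 kcal/mol for the barrier in electronic energy above the reactant at its lowest located minimum at ωB97M-V/def2-TZVP//B3LYP-D3(BJ)/def2-SVP in the gas phase was 9.8 kcal/mol too low.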